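`C[C:5]1=[C:1](c2ccc(C(F)(F)F)cc2)[CH2:3][S:8](=O)(=O)[CH2:7]1>>C[C:5]([C:1](c1ccc(C(F)(F)F)cc1)=[CH2:3])=[CH2:7].O=[S:8]=O`

`C[C:5]1=[C:1](F)[CH2:3][S:8](=O)(=O)[CH2:7]1>>C[C:5]([C:1](F)=[CH2:3])=[CH2:7].O=[S:8]=O`

One class holds both reactions shown: taken from left to right as drawn, either one is a cheletropic loss of sulfur dioxide from a 3-sulfolene to a diene.

The 4-(trifluoromethyl)phenyl member and the fluoro member share one frame: the left-hand side of each is a single molecule, a five-membered ring of one sulfur atom and four carbon atoms, with two oxygen atoms on the sulfur. Within that ring, S8 is bonded to the methylene carbons C3 and C7, C3 is bonded to C1, C7 is bonded to C5, a double bond joins C1 and C5, and a methyl group stands on C5. The right-hand side of each holds two molecules: sulfur dioxide, made up of S8 and its two oxygen atoms, and an open-chain diene whose four-carbon backbone runs C3, C1, C5, C7. C3-S8 and C7-S8 break, and the ring is gone. C3-C1 rises to a double bond, C5-C7 rises to a double bond, and C1-C5 drops to a single bond. The one group changed stands on C1: a 4-(trifluoromethyl)phenyl group in the 4-(trifluoromethyl)phenyl member, a fluorine atom in the fluoro member. It therefore sits on an atom whose bonds change, on both sides of the reaction. On the left-hand side C1 is a ring atom of the double bond, bonded to C3 and C5; on the right-hand side C1 is an inner carbon of the diene, bonded to the same two atoms.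

The reaction energies compared are electronic ones, for the gas phase; lower means more negative or less positive, and a lower member is named only where the two differ by more than 1.0 kcal/mol; one definition serves both members: right-hand side less left-hand side, taken between the separate, relaxed molecules of the two sides; the structures of reactants and products were optimised once, at B3LYP-D3(BJ)/def2-SVP, and both levels use them. The 4-(trifluoromethyl)phenyl member's reaction energy at M06-2X/def2-TZVP amounts to 18.2 kcal/mol, the fluoro member's to 14.3 kcal/mol; the fluoro member's reaction energy is the lower of the two, by 3.9 kcal/mol. At ωB97M-V/def2-TZVP, 18.9 kcal/mol is computed as the reaction energy of the 4-(trifluoromethyl)phenyl member, 15.1 kcal/mol as that of the fluoro member: a difference of 3.8 kcal/mol, and the fluoro member lies lower. The difference, the fluoro member's reaction energy less the 4-(trifluoromethyl)phenyl member's, is what a formal exchange would cost or give: the fluoro member's reaction forwards together with the 4-(trifluoromethyl)phenyl member's backwards. The step from M06-2X/def2-TZVP to ωB97M-V/def2-TZVP changes the reaction energy of the 4-(trifluoromethyl)phenyl member by +0.7 kcal/mol and that of the fluoro member by +0.8 kcal/mol; with its sign, the difference is -3.9 kcal/mol before and -3.8 kcal/mol after the change, 0.1 kcal/mol apart. For 438 counted pairs from 294 reactions of the class, signs aside, the median is 0.9 kcal/mol for a reaction energy's shift and 0.2 kcal/mol for a difference's change, and 0.5 kcal/mol bounds the change in eight pairs out of ten; of 333 pairs with a lower member at M06-2X/def2-TZVP, that member is still the lower at ωB97M-V/def2-TZVP in 314, the other one in none, and the call is too close in 19; this pair was itself counted for the class. Given a further pair from this class, take the difference at ωB97M-V/def2-TZVP to be its value at M06-2X/def2-TZVP: within 0.5 kcal/mol of that value eight times out of ten; in 314 of the 333 ranked pairs the lower member stays the same; one reaction energy alone shifts by 0.9 kcal/mol in the median, at least double the 0.2 kcal/mol of a difference; the 0.5 kcal/mol reflects how the differences scatter, not how accurate either level is. For this pair the rule is off by 0.1 kcal/mol, a miss within the 0.5 kcal/mol that covers eight pairs in ten; and the fluoro member keeps the lower reaction energy from M06-2X/def2-TZVP to ωB97M-V/def2-TZVP.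

How often such an estimate holds was counted on some computed cases of the class; for further cases it may hold less often.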